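`[cH:4]1c(F)c(N2C(=O)c3c(cccc3)C2=O)cc([c:6]1[NH:2][C:5](c1c(C)cc[o:3]1)=[O:7])F`

Beside the amide bond, on the carbonyl side, sits a furan ring, joined through the ring carbon next to its oxygen O3; the ring carbon on the other flank of that junction carries a methyl group. On the nitrogen side sits a benzene ring, joined through C6, with a fluorine atom on the ring carbon next to C6 and with C4, bearing hydrogen, on the other flank. Opposite C6 on that ring, a phthalimide group hangs by its nitrogen, and a second fluorine atom sits beside it. Here is the whole thing: `[cH:4]1c(F)c(N2C(=O)c3c(cccc3)C2=O)cc([c:6]1[NH:2][C:5](c1c(C)cc[o:3]1)=[O:7])F`. Both energies and geometries were computed with OrbMol v2, a neural network potential. The part that moves is C5-N2, the bond between the carbonyl carbon and the amide nitrogen. C5 holds O7 and the furan ring; N2 holds H2 and C6. No bond forms or breaks: this is a rotation around the carbon-nitrogen bond of an N-aryl amide. The drawing leaves plenty open. Which of the groups on N2 sits beside O7 at each end? Does N2 stay flat on the way over, or does it fold into a pyramid? How far does C5-N2 stretch at the top? Does the benzene ring stay in line with the amide plane? What becomes of the contact between H2 and the furan oxygen? And what does the whole turn cost in energy? Start with who sits where. C6 and H2 trade places: C6 is on the side of O7 in the starting form, H2 in the final form. In the starting form the torsion angle O7-C5-N2-H2 is about 180°, at the top of the barrier 72°, in the final form about 10°. The dihedral angle O7-C5-N2-C6 is about 5° in the starting form, -65° at the top of the barrier and about -155° in the final form. At the top of the barrier both groups on N2 lean toward O7, one on each face of the carbonyl plane. Now the bond itself. At the top of the barrier C5-N2 is 1.44 Å; it is 1.37 Å in the starting form and 1.38 Å in the final form. At the top of the barrier C5-O7 stands at 1.21 Å; it is 1.22 Å in the starting form and 1.22 Å in the final form. On to the nitrogen. At the top of the barrier the sum of the three bond angles at N2 comes to about 345°; it is 360° in the starting form and 359° in the final form. The departure from flat about N2-C6 goes from about 5° in the starting form to about 30° at the top of the barrier and to about 25° in the final form. Only one of the two paths over the top was followed. Then the furan side. H2···O3 goes from 2.2 Å in the starting form to 3.3 Å at the top of the barrier and to 3.8 Å in the final form. OrbMol v2 approximates ωB97M-V with def2-TZVPD. Last come the energies. The measure is gas-phase electronic energy, from the starting form. The turn asks for a barrier of 16.5 kcal/mol. The path was traced from a single initial conformer. The step ends 6.8 kcal/mol above its start, leaving 9.7 kcal/mol for the reverse step.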